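In `C[c:7]1[nH][cH:9][c:6](N)[cH:3]1>>C[C:7]12N[CH:9]1[C:6](N)=[CH:3]2` the bonds to be made and altered are C7-C9, C6-C9, C6-C3 and C7-C3. In this step a carbon-carbon bond forms, an aromatic carbon-carbon bond becomes a double bond, two aromatic carbon-carbon bonds become single bonds and two aromatic carbon-nitrogen bonds become single bonds; the steps of its class, steps that start from one molecule, taken from two public data sets and computed anew, all share this pattern of bonds between the same elements. Membership goes by the changing bonds and by which of them share an atom, not by what else the molecule bears; the largest member has 9 non-hydrogen atoms. The reactant is a pyrrole: a five-membered ring that runs through C7, C3, C6 and C9 to a nitrogen, which carries a hydrogen and closes back to C7. C7 bears a methyl group, C6 bears an amino group, and C3 and C9 each bear one hydrogen. In the drawing with localised bonds, C7-C3 and C6-C9 are the double bonds and C6-C3 is a single bond. The new bond C7-C9 forms across the ring, between the two carbons flanking the nitrogen. C6-C9 drops to a single bond and C7-C3 drops to a single bond, while C6-C3 rises to a double bond. The product is bicyclic, with C7-C9 shared by two new rings: a three-membered ring of C7, C9 and the nitrogen, and a four-membered ring of C7, C9, C6 and C3 that holds the double bond C6-C3. C7 now bears the methyl group, the nitrogen, C9 and C3, and C9 bears the nitrogen, C7, C6 and one hydrogen. On geometries from B3LYP-D3(BJ)/def2-SVP throughout: electronic energies in the gas phase, with barriers from the minimum at the reactant end of the path. This step's barrier is 96.6 kcal/mol at B3LYP-D3(BJ)/def2-SVP and 93.7 kcal/mol at ωB97M-V/def2-TZVP: it moves by -2.9 kcal/mol. In its class, 60 steps computed alike, the same change comes to -2.7 kcal/mol in the median and to between -3.5 kcal/mol and -1.8 kcal/mol in eight of ten: this step lies inside that span. To estimate the barrier at ωB97M-V/def2-TZVP of a next step computed alike, take its barrier at B3LYP-D3(BJ)/def2-SVP, add the median of the class and keep 0.9 kcal/mol as allowance; eight of ten or more of the counted steps lay inside. With nothing added this step's barriers at B3LYP-D3(BJ)/def2-SVP and at ωB97M-V/def2-TZVP lie 2.9 kcal/mol apart; adding the median gives 93.9 kcal/mol and leaves 0.2 kcal/mol: within the allowance. This step belongs to the 60 steps counted.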